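Both paths, endo and exo, leave from one molecule, `C[C:6]1=[C:7](C2CCC2)[CH2:3][O:8][S@:9](=O)[CH2:2]1`, and both carry out one drawn change: `C[C:6]1=[C:7](C2CCC2)[CH2:3][O:8][S@:9](=O)[CH2:2]1>>C[C:6]([C:7](C1CCC1)=[CH2:3])=[CH2:2].O=[S:9]=[O:8]`. Reading the ring off the drawing: six atoms, with C2 joined to C6, C6 to C7, C7 to C3, C3 to O8, O8 to S9, and S9 back to C2. C6 holds the methyl group and C7 holds the cyclobutyl ring, and these two carbons share the ring's double bond. S9 holds an extra oxygen outside the ring, drawn double, and that oxygen stays on sulfur all the way.

Two bonds break, C2-S9 and C3-O8, and both are ring bonds. That cuts the ring in two: one fragment holds S9, O8 and the extra oxygen, the other holds the four carbons C2, C6, C7 and C3 with their groups. The carbon fragment has to rearrange its double bonds. C2-C6 rises to a double bond, C7-C3 rises to a double bond, and C6-C7 drops to a single bond. On the sulfur fragment, O8-S9 rises to a double bond. What comes out is the diene `[CH2:2]=[C:6](C)[C:7](=[CH2:3])C1CCC1` and `O=S=O`, with the methyl group still on C6 and the cyclobutyl ring still on C7.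

All of this is common ground: the same bonds go on both paths, and the same products come out. The fork lies in the name. At the transition state the reacting atoms form a ring of six atoms on each path, endo on one and exo on the other.

What I want to know, in this sequence: how long are C2-S9 and C3-O8 at each saddle point, where does each saddle point stand along its path, what charge does sulfur carry there, and how high is each barrier? Do the bond lengths tell the two paths apart at all? A note for later: charges are IAO charges and bond orders are Wiberg bond orders in the IAO basis, at B3LYP-D3(BJ)/def2-SVP.

Take the endo path. Its saddle point has lengths of 2.20 Å for C2-S9 and 1.99 Å for C3-O8 at the endo transition state. Turning to the exo path, the optimised structure has lengths of 2.28 Å for C2-S9 and 1.97 Å for C3-O8 at the exo transition state. As for position along the path, the transition state is central in both paths. Now set the breaking carbon-sulfur bond of the two structures side by side: C2-S9 at the exo transition state, 2.28 Å, is longer than that bond at the endo transition state, 2.20 Å.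

The sulfur atom leaves with both oxygens, and its charge is worth a look at each saddle point. The endo structure has 1.26 e on S9 at the endo transition state, and the exo structure has 1.24 e on S9 at the exo transition state. For the remaining quantities, the two paths are about the same in the C3-O8 distance, the charge on C2, the charge on C3 and the charge on O8, all at the transition state.

That covers the geometry and the charges. Energies need their convention: here the level is ωB97M-V/def2-TZVP//B3LYP-D3(BJ)/def2-SVP in the gas phase, energies are told in electronic energy and a barrier is measured from the reactant at its lowest located minimum, save where something else is named. Where do the products of the two paths lie? The reaction energy in electronic energy between the separate, relaxed molecules of the two sides at ωB97M-V/def2-TZVP//B3LYP-D3(BJ)/def2-SVP in the gas phase on the endo path, 8.6 kcal/mol, and that on the exo path, 8.6 kcal/mol, are about the same.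

Now the barriers. Going from the endo path to the exo path raises the barrier in electronic energy above the reactant at its lowest located minimum at ωB97M-V/def2-TZVP//B3LYP-D3(BJ)/def2-SVP in the gas phase by 4.1 kcal/mol, from 21.7 kcal/mol to 25.8 kcal/mol. The endo path is favoured over the exo path, of the paths computed.

And the C2-S9 distance at the transition state, does it go along with the barrier? In this pair the lower barrier in electronic energy above the reactant at its lowest located minimum at ωB97M-V/def2-TZVP//B3LYP-D3(BJ)/def2-SVP in the gas phase goes with the shorter C2-S9 distance at the transition state. One comparison remains. The barrier in electronic energy above the reactant at its lowest located minimum at B3LYP-D3(BJ)/def2-SVP in the gas phase on the exo path, 20.3 kcal/mol, is higher than that on the endo path, 17.0 kcal/mol.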